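`C[CH:1](C)[C@H:9]1O[C@H:3]1[CH3:5]`

Bonds to track, by label: H1-H5, C1-H1, C9-C3 and C5-H5, plus C1-C9 and C3-C5, all in this reaction: `C[CH:1](C)[C@H:9]1O[C@H:3]1[CH3:5]>>C[C:1](C)=[CH:9]O[CH:3]=[CH2:5].[H][H]`. This step is classed by the bonds that change in it: a hydrogen-hydrogen bond forms, a carbon-carbon bond breaks, two carbon-hydrogen bonds break and two carbon-carbon single bonds become double bonds; the other members are steps that start from one molecule, taken from two public data sets and computed anew, that share this pattern. Of a structure only the changing bonds, and which of them have an atom in common, decide on membership; 8 non-hydrogen atoms is the largest member's size.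

Starting material. `C[CH:1](C)[C@H:9]1O[C@H:3]1[CH3:5]` is an epoxide, a three-membered ring of C9, C3 and one oxygen. C9 carries one hydrogen and an isopropyl group; the central carbon of that group is C1, which holds two methyl groups and the hydrogen H1. C3 carries one hydrogen and a methyl group, whose carbon is C5 and one of whose three hydrogens is H5. Now the changes. C1-H1 breaks and C5-H5 breaks. H1-H5 forms, giving a hydrogen molecule, `[H][H]`. C9-C3 breaks, and that opens the epoxide ring. C1-C9 rises to a double bond. C3-C5 rises to a double bond. The other product, `[CH2:5]=[CH:3]O[CH:9]=[C:1](C)C`, is an open-chain ether whose oxygen links two new double bonds: on one side C9 bears one hydrogen and C1 bears two methyl groups, on the other C3 bears one hydrogen and C5 is a methylene end. Note for later: at the saddle point the reacting atoms H1, C1, C9, C3, C5 and H5 form a ring of six atoms.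

In this class one molecule passes through the saddle point; level, geometries and harmonic frequencies: B3LYP-D3(BJ)/def2-SVP, gas phase; both barriers count from the minimum at the reactant end of the path. A barrier with zero-point energy is the electronic barrier plus the change in the energy that vibrations retain at absolute zero. For this step the calculation gives 74.0 kcal/mol in electronic energy and 68.1 kcal/mol with zero-point energy: its correction is -5.9 kcal/mol. Over 32 counted steps of the class: a median correction of -7.0 kcal/mol, -7.8 kcal/mol to -5.8 kcal/mol for four in five; this step's correction lies inside that range. The rule to carry over: electronic barrier less 7.0 kcal/mol gives the barrier with zero-point energy, within 1.2 kcal/mol for at least four in five counted steps. Here: 74.0 kcal/mol less 7.0 kcal/mol leaves 67.0 kcal/mol, against 68.1 kcal/mol computed: 1.1 kcal/mol apart, inside the margin. With the geometries unchanged, a better level, ωB97M-V/def2-TZVP, gives this step an electronic barrier of 81.6 kcal/mol.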